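Student: How high is the barrier of this step, and how much does that number depend on the kind of calculation?

Tutor: Begin with the groups at the reacting atoms in `FC(F)[C@@H:3]1[CH:6]=[CH:5][CH2:9][CH:7]=[CH:1]1>>FC(F)[c:3]1[cH:6][cH:5][cH:9][cH:7][cH:1]1.[H][H]`. C3 carries a difluoromethyl group and H3, and C9 carries H9 and one further hydrogen. As drawn, from left to right, this step is a loss of dihydrogen from a cyclohexa-1,4-diene to an arene. The diene `FC(F)[CH:3]1[CH:6]=[CH:5][CH2:9][CH:7]=[CH:1]1` has a six-membered ring of carbon atoms, which runs C3, C6, C5, C9, C7, C1 and closes back on C3. Its two double bonds are C6-C5 and C7-C1. C3 and C9 are the two saturated ring carbons, and two ring atoms lie between them on either path round the ring. Both ring neighbours of C3, namely C6 and C1, are carbons of a double bond; the same goes for C5 and C7, the ring neighbours of C9. Those four carbons each bear one hydrogen, and that hydrogen stays put. The difluoromethyl group has its carbon bound to C3, with two fluorines and one hydrogen on that carbon, and none of its bonds changes in this step. Now the changes. Two bonds break, H3-C3 and C9-H9. One bond forms, H3-H9, and it joins the hydrogen from C3 to the hydrogen from C9. The four ring bonds C3-C6, C3-C1, C5-C9 and C9-C7, single in the diene, gain double-bond character. C6-C5 and C7-C1, drawn double in the diene, become arene ring bonds like those four. New in `FC(F)[c:3]1[cH:6][cH:5][cH:9][cH:7][cH:1]1` is the arene ring itself, in which C3 bears the difluoromethyl group and no hydrogen, and C9 bears one hydrogen; H3 and H9 leave as `[H][H]`. Barriers from the reactant at its lowest located minimum, in electronic energy, in the gas phase, on geometries optimised at B3LYP-D3(BJ)/def2-SVP. The barrier of this step: 50.1 kcal/mol at B3LYP/def2-SVP; 47.9 kcal/mol at B3LYP-D3(BJ)/def2-SVP; the move, -2.2 kcal/mol. That move has a median of -2.3 kcal/mol in its class (73 steps computed alike) and runs from -2.5 kcal/mol to -1.8 kcal/mol in eight of ten: this step lies inside that span. In eight of ten or more of these steps the class's median, added to the barrier at B3LYP/def2-SVP, gave the barrier at B3LYP-D3(BJ)/def2-SVP to within 0.5 kcal/mol: on a next step of the class computed alike allow for that much. On this step itself 50.1 kcal/mol with the median added gives 47.8 kcal/mol, 0.1 kcal/mol from the 47.9 kcal/mol at B3LYP-D3(BJ)/def2-SVP: within that allowance; without the median added the miss is 2.2 kcal/mol; this step is one of the 73 steps counted.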